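`CN1[CH2:8][C:6](c2ccc([N+](=O)[O-])cc2)=[C:9](C)[CH2:7]1`

Both reactants keep one framework: a five-membered ring with a nitrogen that carries a methyl group, a double bond between C6 and C9, and a second methyl group on C9. The nitrogen stands between two methylene carbons, C8 and C7. The 4-nitrophenyl member is drawn `CN1[CH2:8][C:6](c2ccc([N+](=O)[O-])cc2)=[C:9](C)[CH2:7]1`, the chloro member `CN1[CH2:8][C:6](Cl)=[C:9](C)[CH2:7]1`. Their reactions are `CN1[CH2:8][C:6](c2ccc([N+](=O)[O-])cc2)=[C:9](C)[CH2:7]1>>Cn1[cH:8][c:6](-c2ccc([N+](=O)[O-])cc2)[c:9](C)[cH:7]1.[H][H]` and `CN1[CH2:8][C:6](Cl)=[C:9](C)[CH2:7]1>>Cn1[cH:8][c:6](Cl)[c:9](C)[cH:7]1.[H][H]`. In each, H8-C8 breaks, C7-H7 breaks and H8-H7 forms, and the two hydrogens leave the ring as one molecule.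

One thing differs: the group on C6. In one member it is a benzene ring, attached through carbon, with a nitro group at the position opposite that attachment; in the other it is a single chlorine atom. C6 itself neither forms nor breaks a bond as drawn. It is bonded to C8, the carbon of H8-C8, and it stands two bonds from C7, by way of C9. The changed group therefore sits next to one reacting carbon and further off from the other.

Three questions are open. How high is the barrier with each group? How do the two breaking bonds stand against each other at each transition state? Where does each reaction end?

For the barrier, energies are given in electronic energy at ωB97M-V/def2-TZVP//B3LYP-D3(BJ)/def2-SVP in the gas phase, unless something else is named, and a barrier is counted from the reactant at its lowest located minimum. Going from the 4-nitrophenyl member to the chloro member raises the barrier in electronic energy above the reactant at its lowest located minimum at ωB97M-V/def2-TZVP//B3LYP-D3(BJ)/def2-SVP in the gas phase by 2.3 kcal/mol, from 47.9 kcal/mol to 50.2 kcal/mol.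

The transition states come next, and bond orders are Wiberg bond orders in the IAO basis, at B3LYP-D3(BJ)/def2-SVP. The group on C6 points to H8-C8, the bond on the neighbouring carbon, and then to its counterpart C7-H7 across the nitrogen. How do these two stand with the 4-nitrophenyl group in place? At the transition state of the 4-nitrophenyl member, C7-H7 and H8-C8 are about equally far along. And with chlorine on C6? At the transition state of the chloro member, C7-H7 and H8-C8 are about equally far along.

The comparison between members then takes in H8-H7, the bond that joins the two departing hydrogens, and the evenness of the change across all three bonds. Set side by side, the two members are about the same in the mean share of their change in bond order that the three forming and breaking bonds have made, the share of its change in bond order that H8-H7 has made, the share of its change in bond order that H8-C8 has made, the share of its change in bond order that C7-H7 has made and the synchronicity, all at the transition state. As for the place of the saddle point on the path, the transition state is central in both members.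

The 4-nitrophenyl reaction ends at `Cc1cn(C)cc1-c1ccc([N+](=O)[O-])cc1` and the chloro reaction at `Cc1cn(C)cc1Cl`, each with its molecule of hydrogen. Between these ends and the reactants, the reaction energy in electronic energy between the separate, relaxed molecules of the two sides at ωB97M-V/def2-TZVP//B3LYP-D3(BJ)/def2-SVP in the gas phase for the 4-nitrophenyl member, 7.2 kcal/mol, is lower than that for the chloro member, 9.8 kcal/mol.

To see what the method does to the effect of the group, the two barriers are set beside each other once again: the barrier in electronic energy above the reactant at its lowest located minimum at B3LYP-D3(BJ)/def2-SVP in the gas phase for the 4-nitrophenyl member, 45.3 kcal/mol, is lower than that for the chloro member, 47.8 kcal/mol.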